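`CO[C:1]1=[CH:5][CH:2]=[CH:3]C1.FC(F)[CH:4]=[O:6]`

The ring in which the bonds change holds six atoms: C1, C5, C2 and C3 of the diene `COC1=CC=CC1`, and C4 and O6 of the aldehyde `O=CC(F)F`. The whole step is drawn as `CO[C:1]1=[CH:5][CH:2]=[CH:3]C1.FC(F)[CH:4]=[O:6]>>CO[C@:1]12C[C@H:3]([CH:2]=[CH:5]1)[C@H:4](C(F)F)[O:6]2`. The step drawn here, read from left to right, is a hetero-Diels-Alder reaction of a diene with a heterodienophile.

C1 carries the methoxy group, and C4 carries the difluoromethyl group. Reading the two sides of the drawing, two bonds form: C3-C4 and C1-O6. C4-O6 drops to a single bond. C3-C2 drops to a single bond, C5-C1 drops to a single bond, and C2-C5 rises to a double bond. The transition state is endo, with difluoromethyl as the reference group.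

How high is the saddle point at which all this happens? A sceptic asks a prior question: high in which energy, and measured from where? The terms of the count have to be stated, and what follows is electronic energy at ωB97M-V/def2-TZVP on geometries from B3LYP-D3(BJ)/def2-SVP in the gas phase, with each barrier counted from the separated molecules, wherever nothing else is named. On those terms the step has a barrier of 6.1 kcal/mol above the separated molecules, in electronic energy at ωB97M-V/def2-TZVP//B3LYP-D3(BJ)/def2-SVP in the gas phase.

What does a bare electronic energy leave out? The vibrations come next, beginning with their zero-point energy. Once that is counted, the calculation arrives at a barrier of 8.2 kcal/mol above the separated molecules, in electronic energy with zero-point energy at ωB97M-V/def2-TZVP//B3LYP-D3(BJ)/def2-SVP in the gas phase. Does the answer stay put in enthalpy? The step there has a barrier of 7.4 kcal/mol above the separated molecules, in enthalpy at ωB97M-V/def2-TZVP//B3LYP-D3(BJ)/def2-SVP in the gas phase. And what of free energy, with every vibration taken as harmonic? The computed value is a barrier of 21.7 kcal/mol above the separated molecules, in free energy (harmonic, 1 atm) at ωB97M-V/def2-TZVP//B3LYP-D3(BJ)/def2-SVP in the gas phase.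

Can the softest vibrations be trusted to the harmonic picture? The treatment of low modes after Grimme places each vibration's entropy between that of a harmonic oscillator and that of a free rotor, the softer the vibration the closer to the rotor, while zero-point energy and enthalpy stay harmonic. With that treatment, the step has a barrier of 22.1 kcal/mol above the separated molecules, in free energy (low modes after Grimme, 1 atm) at ωB97M-V/def2-TZVP//B3LYP-D3(BJ)/def2-SVP in the gas phase.

One question remains for these free energies: which standard state stands behind them? Under the molar standard state, the harmonic treatment brings a barrier of 19.8 kcal/mol above the separated molecules, in free energy (harmonic, 1 M) at ωB97M-V/def2-TZVP//B3LYP-D3(BJ)/def2-SVP in the gas phase. The low-mode treatment, under that same state, brings a barrier of 20.2 kcal/mol above the separated molecules, in free energy (low modes after Grimme, 1 M) at ωB97M-V/def2-TZVP//B3LYP-D3(BJ)/def2-SVP in the gas phase.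

Where does the step lead once the ring has closed? The path has a reaction energy that comes to -15.0 kcal/mol between the minima at the two ends of the path, in electronic energy at ωB97M-V/def2-TZVP//B3LYP-D3(BJ)/def2-SVP in the gas phase. The path also has a reaction energy that comes to -9.5 kcal/mol between the minima at the two ends of the path, in electronic energy at B3LYP-D3(BJ)/def2-SVP in the gas phase.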